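The question is how high the barrier of this step stands, and what that height means when it is quoted in different ways. In the reaction `CC(=O)Oc1ccc(-[c:4]2[n:9][s:3][c:8](=O)[o:2]2)s1>>CC(=O)Oc1ccc([C:4]#[N+:9][S-:3])s1.O=[C:8]=[O:2]`, C4 bears a thiophene ring that carries an acetoxy group. C8 holds a carbonyl oxygen outside the ring and sits between S3 and O2, while C4 sits between N9 and O2. The reactant holds a five-membered ring. C4-O2 and S3-C8 break in the same step, C8-O2 rises to a double bond, and C4-N9 rises to a triple bond. The step drawn here, read from left to right, is a loss of carbon dioxide from a 1,3,4-oxathiazol-2-one to a nitrile sulfide.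

The forecaster reasoned that the breaking bonds were weak polar single bonds, so the ring should loosen without extreme stretching. The thiophene ring on C4 should spread the partial charges on C4 and N9 as the ring opens, and that should lower the barrier. The forecaster argued that the cost of breaking two sigma bonds at once would remain. For the overall energy, the forecaster judged the nitrile sulfide to be a high-energy dipole with a poor sulfur-nitrogen bond. Carbon dioxide should gain a great deal, and the two terms should nearly cancel. The forecaster concluded that the step would stay somewhat uphill on the electronic surface.

For the numbers that follow, barriers are counted from the reactant at its lowest located minimum; unless something else is named they are given in electronic energy, in the gas phase, at ωB97M-V/def2-TZVP//B3LYP-D3(BJ)/def2-SVP. The calculation gives a barrier of 41.2 kcal/mol in electronic energy above the reactant at its lowest located minimum at ωB97M-V/def2-TZVP//B3LYP-D3(BJ)/def2-SVP in the gas phase. On the height of the climb, the blind forecast of 32.0 kcal/mol for the barrier in electronic energy above the reactant at its lowest located minimum at ωB97M-V/def2-TZVP//B3LYP-D3(BJ)/def2-SVP in the gas phase lies 9.2 kcal/mol under the calculated value.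

Other kinds of energy describe the same saddle point. Next comes a barrier of 39.2 kcal/mol in electronic energy with zero-point energy above the reactant at its lowest located minimum at ωB97M-V/def2-TZVP//B3LYP-D3(BJ)/def2-SVP in the gas phase. The enthalpy of activation is the enthalpy difference between the saddle point and the reactant, with zero-point energy, thermal energy and the pressure-volume term included. This saddle point stands at a barrier of 39.7 kcal/mol in enthalpy above the reactant at its lowest located minimum at ωB97M-V/def2-TZVP//B3LYP-D3(BJ)/def2-SVP in the gas phase. The line goes on with a barrier of 37.4 kcal/mol in free energy (harmonic, 1 atm) above the reactant at its lowest located minimum at ωB97M-V/def2-TZVP//B3LYP-D3(BJ)/def2-SVP in the gas phase. A different handling of the low modes yields a barrier of 38.1 kcal/mol in free energy (low modes after Grimme, 1 atm) above the reactant at its lowest located minimum at ωB97M-V/def2-TZVP//B3LYP-D3(BJ)/def2-SVP in the gas phase. The standard state comes next, with a barrier of 37.4 kcal/mol in free energy (harmonic, 1 M) above the reactant at its lowest located minimum at ωB97M-V/def2-TZVP//B3LYP-D3(BJ)/def2-SVP in the gas phase. Its partner is a barrier of 38.1 kcal/mol in free energy (low modes after Grimme, 1 M) above the reactant at its lowest located minimum at ωB97M-V/def2-TZVP//B3LYP-D3(BJ)/def2-SVP in the gas phase.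

Turning to the level of theory, on the geometries optimised at B3LYP-D3(BJ)/def2-SVP, the saddle point's and those of the minima on both sides, the barrier in electronic energy above the reactant at its lowest located minimum in the gas phase comes to 33.3 kcal/mol at B3LYP-D3(BJ)/def2-SVP, 32.8 kcal/mol at B3LYP-D3(BJ)/def2-TZVP, 41.3 kcal/mol at M06-2X/6-31G(d), 40.2 kcal/mol at M06-2X/def2-TZVP and 41.2 kcal/mol at ωB97M-V/def2-TZVP. Set against the level of the geometries, going from B3LYP-D3(BJ)/def2-SVP to B3LYP-D3(BJ)/def2-TZVP//B3LYP-D3(BJ)/def2-SVP, in electronic energy in the gas phase, moves the barrier, counted from the reactant at its lowest located minimum, by 0.5 kcal/mol, which counts as about the same. In the second comparison, going from B3LYP-D3(BJ)/def2-SVP to M06-2X/6-31G(d)//B3LYP-D3(BJ)/def2-SVP, in electronic energy in the gas phase, raises the barrier, counted from the reactant at its lowest located minimum, by 8.0 kcal/mol. In the third, going from B3LYP-D3(BJ)/def2-SVP to M06-2X/def2-TZVP//B3LYP-D3(BJ)/def2-SVP, in electronic energy in the gas phase, raises the barrier, counted from the reactant at its lowest located minimum, by 6.9 kcal/mol.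

The step leads to a 17.6 kcal/mol reaction energy in electronic energy between the minima at the two ends of the path at ωB97M-V/def2-TZVP//B3LYP-D3(BJ)/def2-SVP in the gas phase. The level of the geometries gives a 7.7 kcal/mol reaction energy in electronic energy between the minima at the two ends of the path at B3LYP-D3(BJ)/def2-SVP in the gas phase. The products then reach a 21.9 kcal/mol reaction energy in electronic energy between the separate, relaxed molecules of the two sides at ωB97M-V/def2-TZVP//B3LYP-D3(BJ)/def2-SVP in the gas phase. The blind forecast of 8.0 kcal/mol for the reaction energy in electronic energy between the separate, relaxed molecules of the two sides at ωB97M-V/def2-TZVP//B3LYP-D3(BJ)/def2-SVP in the gas phase lies 13.9 kcal/mol under the calculated value.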